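How high is the barrier of this one step? I write it down: `c1(ccc(C(C)(C)C)cc1)CSc1nc(c[c:3](n1)[Cl:7])Cc1ccccc1.[O-:4][c:1]1ccc(F)cc1>>c1c(F)cc[c:1](c1)[O:4][c:3]1cc(nc(n1)SCc1ccc(C(C)(C)C)cc1)Cc1ccccc1.[Cl-:7]`. The change drawn is an attack by an anion at an aromatic carbon that bears a halogen.

I read the left side. The substrate has a six-membered ring with two nitrogens. The ring carbon between those nitrogens carries a sulfur. That sulfur carries a benzyl group with a tert-butyl group on its own ring. Another ring carbon carries a plain benzyl group. Now the reacting carbon. C3 carries Cl7, with a ring nitrogen on one side and a ring carbon bearing a hydrogen on the other. The second partner is the 4-fluorophenoxide. O4 bears the negative charge and is bonded to C1. Fluorine stands opposite C1 on that ring.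

Now the right side. O4 bridges C3 and C1, and chloride stands alone. I count the changes as drawn. C3-O4 forms. C3-Cl7 breaks. Both bonds are at C3. C1-O4 is drawn single on both sides.

That leaves me with questions. How long are the two bonds at C3 at the transition state? What are their bond orders? What about C1-O4? Which partner gives up charge?

I take the lengths. The substrate carries C3-Cl7 at 1.74 Å in the path's first minimum. The saddle point shows lengths of 1.90 Å for C3-O4 and 1.77 Å for C3-Cl7 at the transition state. The product has C3-O4 measuring 1.36 Å at the end of the path.

One note on terms: the charges and the Wiberg bond orders were taken from GFN2-xTB. The saddle point has a C3-O4 bond order of 0.38 at the saddle and a C3-Cl7 bond order of 0.91. For the oxygen's bond to its own ring, I find a C1-O4 bond order of 1.23.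

Next, the charge. The 4-fluorophenoxide has given up charge at the transition state, and the substrate has taken up charge at the saddle point.

I am ready for the energy. The neural network potential OrbMol v2 produced both geometries and energies. One word on the energies: the scale is gas-phase electronic energy, from the complex of both partners, unless noted.

Back to my question. This step has a 9.9 kcal/mol barrier. The path began from a single starting conformer.

And the products against the reactants? The calculation shows a reaction energy of -24.0 kcal/mol, between the two end minima, the products lying together as one complex. The potential mimics ωB97M-V/def2-TZVPD. One shift fitted to DFT on like steps lowered the energy of the saddle point by three tenths of a kcal/mol.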